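`C=C/[CH:9]=[N+:6](/C)[O-:4].C1CC1[C:3]#[CH:1]`

Trust the drawing and nothing else for now. C9 carries a hydrogen and a vinyl group and is joined to N6 by a double bond. N6 bears a methyl group and a formal positive charge, and O4, bonded to N6, bears a formal negative charge. On the other molecule, C3 carries a cyclopropyl group, C1 carries a hydrogen, and a triple bond joins the two. The drawing in full is `C=C/[CH:9]=[N+:6](/C)[O-:4].C1CC1[C:3]#[CH:1]>>C=C[C@@H:9]1[N:6](C)[O:4][CH:1]=[C:3]1C1CC1`. As drawn, from left to right, this step is a 1,3-dipolar cycloaddition of a nitrone to an alkyne.

Read from the structures, the changes are these. C9-C3 forms, a new bond between the carbon with the vinyl group and the carbon with the cyclopropyl group. O4-C1 forms, a new bond between the oxygen and the carbon with the hydrogen. C9-N6 drops to a single bond. C3-C1 is drawn triple on the left and double on the right. The product as drawn has a five-membered ring of three carbons, one nitrogen and one oxygen, with the vinyl and cyclopropyl groups on neighbouring ring carbons and the methyl group on the nitrogen. The formal charges of the left-hand molecule are absent from the product as drawn. The vinyl group and the cyclopropyl group are drawn alike on both sides.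

Height and place on the path lie outside what a drawing can tell. Any number needs its terms stated: the level is B3LYP-D3(BJ)/def2-SVP in the gas phase, the energies are given in electronic energy and a barrier is counted from the complex of the two partners, unless something else is named. The bond orders are of Wiberg's kind, in the IAO basis and the charges are IAO charges.

Where does the transition state lie? 42% of the stretch of the path in which the bonds change lies before the transition state. And how far have the two forming bonds come by then? Early or late is judged here by the bond orders: on average the two forming bonds have come 33% of their way at the transition state (early under 40%, late over 60%), which makes it early; the place on the way, in per cent of the stretch, is a second measure. Along the path the bonds change in one stage.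

How far apart do C9 and C3 stand there, and O4 and C1? 42% of the way along the stretch of the path in which the bonds change, the electronic energy at B3LYP-D3(BJ)/def2-SVP in the gas phase lies 18.2 kcal/mol above the complex of the two partners; C9-C3 measures 2.25 Å (bond order 0.31), O4-C1 measures 1.99 Å (0.39).

How high is the climb, then, in plain figures? The calculation gives an 18.2 kcal/mol barrier at B3LYP-D3(BJ)/def2-SVP in the gas phase, in electronic energy, above the complex of the two partners. Beside it stands a 20.6 kcal/mol barrier at ωB97M-V/def2-TZVP//B3LYP-D3(BJ)/def2-SVP in the gas phase, in electronic energy, above the complex of the two partners.

Past that point, what do C9-C3 and O4-C1 measure? 76% of the way along the stretch of the path in which the bonds change, the electronic energy at B3LYP-D3(BJ)/def2-SVP in the gas phase lies 2.5 kcal/mol below the complex of the two partners; C9-C3 measures 1.85 Å (bond order 0.75), O4-C1 measures 1.62 Å (0.83). From the point at 76% of that stretch the energy has 32.8 kcal/mol yet to fall to the minimum at the product end of the path. The calculation gives a reaction energy of -35.3 kcal/mol at B3LYP-D3(BJ)/def2-SVP in the gas phase, in electronic energy, between the minima at the two ends of the path.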